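One bond has to be made and one broken in `c1cc(C[S:9][O:2][CH2:4][C:3]#[CH:1])co1>>c1cc(C[S@:9]([CH:1]=[C:3]=[CH2:4])=[O:2])co1`. C1-S9 forms. C4-O2 breaks. As drawn, from left to right, this step is a [2,3]-sigmatropic rearrangement of a propargylic sulfenate to an allenyl sulfoxide.

The reactant, `[CH:1]#[C:3][CH2:4][O:2][S:9]Cc1ccoc1`, is an open chain with a furan ring at one end and a terminal alkyne at the other. A methylene group is attached to the furan at a ring carbon that is not bonded to the ring oxygen. That methylene group carries S9, and S9 has one other bond, a single bond to O2. O2 links S9 to C4, a second methylene carbon. C4 is bonded to C3, and C3 is joined by a triple bond to C1, which carries one hydrogen. Counting along the chain from S9, the atoms are O2, C4, C3 and C1, so the new bond C1-S9 joins the two ends of a run of five atoms. At the saddle point these reacting atoms form a ring of five atoms. The furan ring and the methylene group on S9 are drawn unchanged on both sides.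

In the product, `[CH2:4]=[C:3]=[CH:1][S@:9](=[O:2])Cc1ccoc1`, S9 bears three groups: the furan-bearing methylene group, O2 and C1. O2 is bonded to S9 alone, and O2-S9 rises to a double bond. C1, C3 and C4 now make up an allene: C3-C4 rises to a double bond, and C1-C3 is a double bond where the reactant has a triple bond. C1 keeps its one hydrogen and C4 its two. The product is drawn with a defined configuration at S9.

The geometries come from B3LYP-D3(BJ)/def2-SVP; the barriers, electronic energies in the gas phase, count from the reactant at its lowest located minimum. This step's barrier reads 21.7 kcal/mol at B3LYP-D3(BJ)/def2-SVP and 23.5 kcal/mol at ωB97M-V/def2-TZVP, a move by +1.8 kcal/mol. Of its class 65 steps are computed alike: for them that move has a median of +1.4 kcal/mol, and eight of ten lie between 0.0 kcal/mol and +2.8 kcal/mol: this step lies inside that span. What to allow for on a next step of this class computed alike: 1.4 kcal/mol around the barrier at B3LYP-D3(BJ)/def2-SVP with the class's median added, as in eight of ten or more of these steps. For this step the sum is 23.1 kcal/mol and the barrier at ωB97M-V/def2-TZVP 23.5 kcal/mol: 0.4 kcal/mol apart, within the allowance; without the median added the miss is 1.8 kcal/mol; this step is itself among the 65 steps counted.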